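`[CH2:2]=[CH:6][CH:3]=[CH2:7].C1CC1[CH:8]=[O:5]>>C1CC1[C@H:8]1[CH2:2][CH:6]=[CH:3][CH2:7][O:5]1`

`O=[N+]([O-])/[CH:7]=[CH:3]/[CH:6]=[CH2:2].C1CC1[CH:8]=[O:5]>>O=[N+]([O-])[C@@H:7]1[CH:3]=[CH:6][CH2:2][C@@H:8](C2CC2)[O:5]1`

Read from left to right, both reactions drawn here are of one class: each is a hetero-Diels-Alder reaction of a diene with a heterodienophile.

Common to both reactions is the heterodienophile, cyclopropanecarbaldehyde: a three-membered carbon ring attached to the aldehyde carbon C8, which carries a double bond to O5. Common as well is the four-carbon chain of the diene, which runs C2, C6, C3, C7, with double bonds at C2-C6 and C3-C7 and a single bond at C6-C3. In the hydrogen member this diene is butadiene, and C7 is a methylene end. In the nitro member it is a nitrobutadiene. The one group that is changed sits on C7: the nitro member carries a nitro group there, where the hydrogen member has a hydrogen. C7 is itself a reacting atom, one that gains a bond. In each member two bonds form, C2-C8 and C7-O5, and no bond is drawn as breaking outright. C8-O5, C2-C6 and C3-C7 each drop to a single bond, and C6-C3 rises to a double bond. Each product is a six-membered ring of five carbons and one oxygen, a dihydropyran, with the cyclopropyl group on C8. O5 links C8 and C7 in the ring. In the nitro product, C7 bears the nitro group beside that ring oxygen.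

Both kinds of energy are asked on one set of geometries, optimised at B3LYP-D3(BJ)/def2-SVP, with the harmonic frequencies from there; the level B3LYP-D3(BJ)/def2-SVP and the gas phase hold for every barrier here; gaps of 1.0 kcal/mol or less are left uncalled; for either member a barrier is the height above the separated molecules; the free energies are for 298.15 K, each molecule taken as an ideal gas at 1 atm; two freely moving molecules have become one body at the saddle point, which trades translation and rotation for vibration, and the free energy counts this trade where the electronic energy does not. The members are compared by their exo transition states, and the endo ones are left out.

For the hydrogen member the barrier in electronic energy is 25.4 kcal/mol, for the nitro member it is 27.8 kcal/mol, a gap of 2.4 kcal/mol with the hydrogen member as the lower.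

In free energy one finds a barrier of 39.7 kcal/mol for the hydrogen member and of 42.5 kcal/mol for the nitro member; between the two lies a gap of 2.8 kcal/mol, the hydrogen member being the lower.

Between electronic energy and free energy the two barriers move by +14.3 kcal/mol (the hydrogen member) and +14.7 kcal/mol (the nitro member); with its sign, as the nitro member's barrier less the hydrogen member's, the gap reads +2.4 kcal/mol and then +2.8 kcal/mol: a move of 0.4 kcal/mol.

Over 509 counted pairs, made of 516 reactions of this class, barriers move by 15.2 kcal/mol in the median, gaps by 0.4 kcal/mol, each taken without its sign; in eight of ten pairs the gap moves by 0.7 kcal/mol at most; of the 357 pairs whose gap is called in electronic energy, the order is kept in free energy by 325, turned round by none and too close to call for 32; the count holds this pair too.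

As for a further pair of this class, the estimate of the gap in free energy is the gap in electronic energy, to within 0.7 kcal/mol in eight cases of ten; the barriers themselves move at least twice as far: 15.2 kcal/mol in the median against 0.4 kcal/mol; what is counted is how the change of the kind of energy carries through a pair, not the error of the harmonic treatment.

This pair's gap moves by 0.4 kcal/mol, within the 0.7 kcal/mol that eight of ten keep; the hydrogen member has the lower barrier in electronic energy and in free energy alike: the order holds.

How often such an estimate holds was counted on some computed cases of the class; for further cases it may hold less often.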